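`C[C:5](=O)[CH:9](C)C[C:8](=O)[OH:3]`

The reactant carries a ketone and a carboxylic acid on one chain: C5 is the ketone carbonyl carbon and bears a methyl group; C9, next to it, bears a second methyl group and one hydrogen; a methylene carbon links C9 to C8, the carboxylic acid carbon, whose hydroxyl oxygen is O3. As drawn, the reaction is `C[C:5](=O)[CH:9](C)C[C:8](=O)[OH:3]>>C[CH:9]1C[C:8]1=O.C[C:5](=O)[OH:3]`. In this step, as in every member of its class, a carbon-carbon bond forms, a carbon-oxygen bond forms, a carbon-carbon bond breaks and a carbon-oxygen bond breaks; the members are steps that start from one molecule, all from two public data sets and recomputed here. For the class it counts which bonds change and which of them share an atom, nothing else in the molecule; no member has more than 10 non-hydrogen atoms. The one molecule `C[C:5](=O)[CH:9](C)C[C:8](=O)[OH:3]` gives two, and each bond that changes joins two of the atoms C5, C9, C8 and O3. C9-C5 breaks, which parts the ketone carbon from the chain. C8-O3 breaks, which parts the hydroxyl oxygen from the acid carbon. At the saddle point the reacting atoms C9, C5, O3 and C8 form a ring of four atoms. The new C9-C8 bond closes a three-membered ring with the methylene carbon in the cyclopropanone `C[CH:9]1C[C:8]1=O`, where C8 bears only its carbonyl oxygen beyond the ring bonds. The new C5-O3 bond gives acetic acid, `C[C:5](=O)[OH:3]`, where C5 now bears the hydroxyl group in place of C9. Counted from the minimum at the reactant end of the path: electronic energies, gas phase, geometries from B3LYP-D3(BJ)/def2-SVP throughout. The barrier of this step: 98.0 kcal/mol at M06-2X/def2-TZVP; 97.7 kcal/mol at ωB97M-V/def2-TZVP; the move, -0.3 kcal/mol. Among the 95 steps of its class computed alike the median move is -1.0 kcal/mol; between -2.8 kcal/mol and -0.1 kcal/mol lie eight of ten: this step lies inside that span. The class moves by -1.0 kcal/mol in the median, by less than its allowance; on a single step the median may help or not; the barrier at ωB97M-V/def2-TZVP of a next step computed alike is estimated by its barrier at M06-2X/def2-TZVP with the class's median added, give or take 1.8 kcal/mol: of the steps counted, eight of ten or more bear that out. If nothing is added, this step's barrier at M06-2X/def2-TZVP is 0.3 kcal/mol off the one at ωB97M-V/def2-TZVP; the class's median added gives a sum of 97.0 kcal/mol, 0.7 kcal/mol away: within the allowance; for this one step adding the median widens the miss. The 95 steps counted include this step.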